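`COC[C:7]#[N+:3][S-:5].COC(=O)[C:2]#[C:8]C(F)(F)F`

Look at C7, C8, S5 and C2 in this step, and ask which bonds have to be made and which have to go: `COC[C:7]#[N+:3][S-:5].COC(=O)[C:2]#[C:8]C(F)(F)F>>COC[c:7]1[n:3][s:5][c:2](C(=O)OC)[c:8]1C(F)(F)F`. The step drawn here, read from left to right, is a 1,3-dipolar cycloaddition of a nitrile sulfide to an alkyne.

What do you have to make? C7-C8 forms, and S5-C2 forms: those are the two new bonds on the product side. And what has to go? The drawing shows no pair of bonded atoms coming apart, so you have no bond to break outright.

Now meet the molecules. What is on the left? `COC[C:7]#[N+:3][S-:5]` is an open chain in which C7 is triply bonded to N3. N3 carries the formal positive charge, and S5, at the end of the chain, carries the formal negative charge. What hangs on C7? You find a methoxymethyl group there, joined through its methylene carbon.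

And the partner? `COC(=O)[C:2]#[C:8]C(F)(F)F` has its triple bond between C2 and C8. C2, the carbon that takes S5, bears the methyl ester group, attached through the carbonyl carbon. C8, the carbon that takes C7, bears the trifluoromethyl group.

What do you get on the right? The product `COC[c:7]1[n:3][s:5][c:2](C(=O)OC)[c:8]1C(F)(F)F` is a neutral molecule built on a five-membered ring. Read that ring in order and you meet C7, N3, S5, C2 and C8, with C8 closing back onto C7. C7-N3 and C8-C2, drawn as triple bonds on the left, are ring bonds on the right.

One set of geometries, optimised at B3LYP-D3(BJ)/def2-SVP, serves both levels; reaction energies are differences between the separate, relaxed molecules of the two sides; all energies are electronic energies in the gas phase. This step's reaction energy reads -79.2 kcal/mol at B3LYP/def2-SVP and -89.6 kcal/mol at B3LYP-D3(BJ)/def2-SVP; the shift is -10.4 kcal/mol. Within the class, over 396 counted steps, the shift has a median of -8.8 kcal/mol, eight of ten from -10.6 kcal/mol to -7.0 kcal/mol; this step is among those counted and lies inside that span. For a further step of this class, the estimate of the reaction energy at B3LYP-D3(BJ)/def2-SVP is the value at B3LYP/def2-SVP less 8.8 kcal/mol; the margin is 1.8 kcal/mol, as far as that span reaches from the median; the margin is on the shift between the two levels alone, not on how accurate either level is. Applied to this step, the rule turns -79.2 kcal/mol into -88.0 kcal/mol (less 8.8 kcal/mol); at B3LYP-D3(BJ)/def2-SVP the calculation gives -89.6 kcal/mol; the difference, 1.6 kcal/mol, is inside the margin.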